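I have this rearrangement in front of me: what changes in it, atom by atom, and how high is its barrier?

Start with the drawing, and look at the groups on the reacting atoms: `[H]/[N:2]=[CH:3]/CC(=C)[CH:7]([NH2:9])[CH2:4]C>>[H]/[N:9]=[CH:7]/C(=C)C[CH:3]([NH2:2])[CH2:4]C`. Its class: steps of two public data sets, computed anew, in which bonds between the same elements form, break and change their order in the same pattern.

In the reactant, N2 is a nitrogen that carries one hydrogen and is joined by a double bond to C3. C3 carries one hydrogen of its own and the carbon chain. That chain runs from C3 through a methylene carbon to a carbon that bears a terminal methylene by a double bond, and from there to C7. Besides the chain, C7 has three partners: one hydrogen, the amino group on N9, and C4. C4 is the methylene end of an ethyl group, and the methyl carbon of that group carries no label. N9 carries two hydrogens, and one of them is H9. One end of the chain is therefore an imine carbon, and the other end is a saturated carbon with an amino group and an ethyl group.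

Two atoms change partners in this step: C4 and H9. C4-C7 breaks, and the new bond C3-C4 forms. N9-H9 breaks, and the new bond N2-H9 forms. C7-N9 rises to a double bond, and C3-N2 drops to a single bond. The chain between C3 and C7 stays as drawn, terminal methylene included. At the saddle point the reacting atoms C3, C4, C7, H9, N2 and N9 form a ring of six atoms. In the product, C3 bears the ethyl group and an amino group and keeps its hydrogen, while C7 keeps its hydrogen and has a double bond to N9, which retains one hydrogen.

The geometries come from B3LYP-D3(BJ)/def2-SVP; the barriers, electronic energies in the gas phase, count from the minimum at the reactant end of the path. The barrier of this step: 66.8 kcal/mol at B3LYP/def2-SVP; 64.5 kcal/mol at B3LYP-D3(BJ)/def2-SVP; the move, -2.3 kcal/mol. Its class, 42 steps computed alike, has a median of -0.8 kcal/mol for that change, with eight of ten from -2.1 kcal/mol to +0.1 kcal/mol: this step lies under the lower end of that span. The barrier at B3LYP/def2-SVP with the class's median added came within 1.3 kcal/mol of the barrier at B3LYP-D3(BJ)/def2-SVP in eight of ten or more of these steps: allow for as much on a next step of the class. On this step itself 66.8 kcal/mol with the median added gives 66.0 kcal/mol, 1.5 kcal/mol from the 64.5 kcal/mol at B3LYP-D3(BJ)/def2-SVP: outside that allowance; without the median added the miss is 2.3 kcal/mol; this step is one of the 42 steps counted. On the same geometries the more reliable ωB97M-V/def2-TZVP gives this step a barrier of 77.0 kcal/mol.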